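Notes to self on this pyrone step. Start at the reactant end of the path, where no bond has started to change and the two molecules are still as drawn: `COC(=O)[c:4]1c(=O)o[cH:6][cH:7][cH:9]1.C[C:3](C=O)=[CH2:2]>>COC(=O)[C@:4]12C(=O)O[C@H:6]([CH:7]=[CH:9]1)[CH2:2][C@:3]2(C)C=O`. As drawn, from left to right, this step is a Diels-Alder reaction of a 2-pyrone with an alkene.

One molecule is `COC(=O)[c:4]1c(=O)o[cH:6][cH:7][cH:9]1`: a six-membered ring holding one oxygen, with a lactone carbonyl carbon beside that oxygen. Walk round the ring from the carbonyl carbon: it is bonded to C4, then come C9, C7 and C6, and C6 closes back to the ring oxygen. C4 carries the methyl ester group and has no hydrogen; it stands between the lactone carbonyl carbon and C9. C9, C7 and C6 each carry one hydrogen, and C6 also bears the ring oxygen. Written with localised bonds, the ring has double bonds at C4-C9 and C7-C6, with a single bond at C9-C7 between them.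

The other molecule is `C[C:3](C=O)=[CH2:2]`, an alkene with its double bond at C3-C2. C2 is a methylene end with two hydrogens. C3 carries a methyl group and a formyl group and has no hydrogen.

Now what has to happen. C4-C3 forms and C6-C2 forms: these are the two new bonds, and the pairing puts the ester-bearing carbon onto the carbon with the methyl and formyl groups, and the oxygen-bearing C6 onto the methylene end. C3-C2 drops to a single bond. C4-C9 drops to a single bond, C7-C6 drops to a single bond, and C9-C7 rises to a double bond. Nothing breaks outright; these four are changes of order.

That gives `COC(=O)[C@:4]12C(=O)O[C@H:6]([CH:7]=[CH:9]1)[CH2:2][C@:3]2(C)C=O`, a bridged bicycle. C4 and C6 are the bridgeheads, and three two-atom bridges join them: the lactone carbonyl carbon with the ring oxygen, C9 with C7, now double-bonded, and C3 with C2. C4 ends up with four carbon neighbours: the ester carbon, the lactone carbonyl carbon, C9 and C3. C3 also has four: the methyl carbon, the formyl carbon, C2 and C4. C6 carries its hydrogen and the ring oxygen, with C2 as its new neighbour. The drawn product has a defined configuration at C4, C6 and C3.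

How far a bond has come means the share that it has made of its change in Wiberg bond order between the path's two ends; energies are electronic, at B3LYP-D3(BJ)/def2-SVP, in the gas phase, counted from the complex of the two partners. 18.5 kcal/mol up to the saddle point, -12.2 kcal/mol from end to end of the path. The saddle point in numbers: C4-C3 2.70 Å (bond order 0.17) and C6-C2 1.94 Å (bond order 0.52). There the two forming bonds have come 36% of their way on the mean; in its class, 32 steps computed alike, the median is 40% and eight of ten lie between 37% and 42%: this step lies at the lower edge of that span, within a point of its end. Halved at the median of their reaction energies, -13.6 kcal/mol, these steps show a median of 40% at the saddle points of the more downhill half and of 42% in the other half: in this class the bonds have come less far at the saddle points of the more downhill steps; this step is of the less downhill half. Its class beside two others computed alike, in the order of their median reaction energies; each gives that median and the median of how far the bonds have come at the saddle points: a 1,3-dipolar cycloaddition of an azomethine ylide to an alkyne, 123 steps: -67.2 kcal/mol, 21%; this step's class, 32 steps: -13.6 kcal/mol, 40%; a retro-Diels-Alder loss of an alkyne from a 7-oxanorbornadiene to a furan, 181 steps: +11.1 kcal/mol, 60%. On a next step of this step's class allow for 3 points to either side of the class's median: eight of ten or more of its steps lie within that; less far the more downhill that next step is. With the geometries unchanged, a better level, ωB97M-V/def2-TZVP, gives this step a reaction energy of -20.8 kcal/mol. At ωB97M-V/def2-TZVP the median reaction energy for this step's class would be about -21 kcal/mol in place of -13.6 kcal/mol.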